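`O=C[C@]1(Br)C[C@H:2]2[CH:8]=[CH:7][C@@H:3]1[C:1](=O)[O:4]2`

Between which of the labelled atoms C1, C2, C3, O4, C7 and C8 do bonds have to be made and broken in `O=C[C@]1(Br)C[C@H:2]2[CH:8]=[CH:7][C@@H:3]1[C:1](=O)[O:4]2>>O=[C:1]=[O:4].O=C[C@]1(Br)C[CH:2]=[CH:8][CH:7]=[CH:3]1`?

The step drawn here, read from left to right, is a retro-Diels-Alder loss of carbon dioxide from the bicyclic adduct of a 2-pyrone and an alkene.

Two bonds break, C3-C1 and C2-O4, and no two atoms that are apart in the reactant become bonded. What is made are double bonds between atoms already joined: C3-C7 rises to a double bond, C8-C2 rises to a double bond and O4-C1 rises to a double bond, while C7-C8 drops to a single bond.

The reactant is a bridged lactone with C2 and C3 as its bridgeheads. Three bridges of two atoms each join them: C8 and C7, which carry the one carbon-carbon double bond; O4 and C1, the ester link, with the carbonyl oxygen on C1; and a saturated pair of carbons. That pair consists of a methylene group on C2 and, on C3, a ring carbon bearing both the bromine and the formyl group.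

The product side holds two molecules. C1 and O4 end up in carbon dioxide, whose second oxygen is the carbonyl oxygen of the lactone. The other molecule is a cyclohexadiene, a six-membered carbon ring in which C2, C8, C7 and C3 form the conjugated diene. C2 and C3 are stereocentres in the reactant and alkene carbons in the diene, each with one hydrogen.

Throughout this class one molecule becomes two; both reaction energies are differences between the separate, relaxed molecules of the two sides, product side less reactant side; the level is B3LYP-D3(BJ)/def2-SVP in the gas phase, for geometries and harmonic frequencies too; free energies are for ideal gases at 298.15 K, each species at 1 atm. In electronic energy the reaction energy is -8.8 kcal/mol, in free energy -24.0 kcal/mol: this step's correction comes to -15.2 kcal/mol. -13.0 kcal/mol is the entropy term by itself: splitting one molecule into two trades vibration for translation and rotation; the remaining -2.2 kcal/mol of the correction comes from zero-point energy and thermal enthalpy. Whatever the class, over 8,144 computed steps in which one molecule becomes two, the largest with 24 non-hydrogen atoms, the corrections centre on a median of -15.1 kcal/mol, with four in five between -17.1 kcal/mol and -13.3 kcal/mol; for a step whose class is not counted, that gives: electronic reaction energy less 15.1 kcal/mol, margin 2.0 kcal/mol. That margin comes from the steps counted, most of which lose a small molecule, and does not hold for every class: many steps that split a molecule take off about 18 kcal/mol. -15.2 kcal/mol is the median correction of 384 counted steps of this one class; four in five of them lie from -15.6 kcal/mol to -14.8 kcal/mol; this step lies inside that range. The finer rule puts the reaction energy in free energy of a further step of the class at its electronic reaction energy less 15.2 kcal/mol, margin 0.4 kcal/mol, that range's farthest reach from its median; what the margin covers is the correction's spread, not the error of a reaction energy. Worked on this step, the rule by the count of molecules gives -23.9 kcal/mol; computed: -24.0 kcal/mol; 0.1 kcal/mol apart, inside the count's margin of 2.0 kcal/mol. With the class's median, -8.8 kcal/mol less 15.2 kcal/mol, the estimate for this step, -24.0 kcal/mol, meets the computed value to the tenth; the nearer estimate is the class's.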